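`CC(=O)OC[N+:4]([BH-:9](C)C)=[C:2](C)C>>CC(=O)OC[N:4]([B:9](C)C)[CH:2](C)C`

`COC[N+:4]([BH-:9](C)C)=[C:2](C)C>>COC[N:4]([B:9](C)C)[CH:2](C)C`

Read from left to right, both reactions drawn here are of one class: each is a hydride shift from boron to carbon in the Lewis adduct of a borane and an imine.

What stays the same in both reactions is the working part of the molecule. Each starting molecule has a boron, B9, that carries two methyl groups and one hydrogen, H9, and is joined to the nitrogen N4. N4 is double-bonded to C2, and C2 carries two methyl groups. As drawn, N4 bears a formal plus charge and B9 a formal minus charge. The bond changes are one set for the acetoxymethyl member and the methoxymethyl member: H9-C2 forms, B9-H9 breaks, and C2-N4 drops to a single bond. The one group that is changed is the third group on N4, so it sits directly on a reacting atom. In both members this group begins with a methylene carbon joined to N4 and to an oxygen. That oxygen carries an acetyl group in the acetoxymethyl member and a methyl group in the methoxymethyl member. Each product is a neutral molecule in which N4 carries three groups: the dimethylboron unit, an isopropyl group built on C2, and the group it started with, untouched as drawn.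

The barriers are told in electronic energy, in the gas phase; the energies at both levels rest on the geometries optimised at B3LYP-D3(BJ)/def2-SVP; the zero of both barriers is the reactant at its lowest located minimum; at 1.0 kcal/mol or less a gap counts as too close to call.

At M06-2X/def2-TZVP one finds a barrier of 22.9 kcal/mol for the acetoxymethyl member and of 25.1 kcal/mol for the methoxymethyl member; between the two lies a gap of 2.2 kcal/mol, the acetoxymethyl member being the lower.

The acetoxymethyl member comes to a barrier of 22.1 kcal/mol at ωB97M-V/def2-TZVP, the methoxymethyl member to one of 23.8 kcal/mol; between the two lies a gap of 1.7 kcal/mol, the acetoxymethyl member being the lower.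

Set against M06-2X/def2-TZVP, ωB97M-V/def2-TZVP moves the acetoxymethyl member's barrier by -0.8 kcal/mol and the methoxymethyl member's by -1.3 kcal/mol; the gap, the methoxymethyl member's barrier less the acetoxymethyl member's, goes from +2.2 kcal/mol to +1.7 kcal/mol: a move of 0.5 kcal/mol.

Across 115 counted pairs of 80 reactions in this class, the same change of level moves a barrier by 0.5 kcal/mol in the median and a pair's gap by 0.4 kcal/mol, sizes without sign; eight of ten gaps move by 0.8 kcal/mol or less; counted over the 73 pairs whose gap is called at M06-2X/def2-TZVP: the same order at ωB97M-V/def2-TZVP in 70, the other order in none, too close to call in 3; this pair is one of those counted.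

If a further pair of this class is in question, the gap at M06-2X/def2-TZVP stands for the gap at ωB97M-V/def2-TZVP, give or take 0.8 kcal/mol in eight cases of ten; a barrier by itself moves by 0.5 kcal/mol in the median, more than a gap (0.4 kcal/mol) but less than twice as far; these numbers are on the change of level alone, not on how true either level is.

This pair's own move of the gap, 0.5 kcal/mol, lies within the 0.8 kcal/mol of eight in ten; and the order stands: the lower barrier is the acetoxymethyl member's at M06-2X/def2-TZVP and at ωB97M-V/def2-TZVP.

How often such an estimate holds was counted on some computed cases of the class; for further cases it may hold less often.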